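The forecaster saw the structures, was handed the list of bonds that change, and knew what was being asked. It saw no number from the calculation. So start where it started, with the drawing, as any synthetic chemist would: `Cl[C:9]1=[C:10](Br)[O:3][C:2](=[O:8])[C:5]1=[O:4]>>[O+:8]#[C-:2].Cl[C:9]([C:10](Br)=[O:3])=[C:5]=[O:4]`.

The step drawn here, read from left to right, is a loss of carbon monoxide from a furan-2,3-dione to an alpha-oxoketene.

Read the left side atom by atom. The ring has five members: O3, C2, C5, C9 and C10. C2 carries the carbonyl oxygen O8 and is bonded to the ring oxygen O3 and to C5. C5 carries the carbonyl oxygen O4, so two carbonyl carbons sit side by side in the ring. C9 bears the chlorine, C10 bears the bromine, and these two share the ring double bond.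

Now the right side. O3-C2 and C2-C5 break, and no new bond forms between separate atoms. C2 leaves with O8 as `[C-]#[O+]`, and the rest of the ring opens to the chain `[O:4]=[C:5]=[C:9](Cl)[C:10](=[O:3])Br`. In that chain O3-C10 rises to a double bond, C5-C9 rises to a double bond, and C9-C10 drops to a single bond. C5 ends up as the ketene carbon, and C10 ends up holding the bromine on a carbonyl.

What should the top of this path look like? The forecaster reasoned that C2-C5 joined two carbonyl carbons already short of electrons, so that this bond should be weak and should stretch further than its neighbour. The forecaster judged O3-C2 an ordinary ester-type single bond, and it expected O3 to push electron density toward C10 as the bond lengthened. It thought that O3-C2 would lag somewhat behind C2-C5 for that reason. It guessed a length for each of the two bonds, with C2-C5 as the longer. The forecaster concluded that the transition state would be central. The forecaster thought that carbon monoxide would be a good leaving group because its triple bond would form as the two ring bonds broke, and it guessed a figure for the barrier as well.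

Now to the calculation, which locates a saddle point with a single imaginary frequency of 266i cm-1. Take the ring carbon-oxygen bond: the optimised structures have O3-C2 at 1.41 Å at the reactant end of the path and O3-C2 at 2.20 Å at the transition state. The forecast of 1.72 Å for O3-C2 is 0.48 Å shorter than the calculated value.

Next comes the carbon-carbon bond to the departing carbon, with C2-C5 at 1.56 Å at the reactant end of the path and C2-C5 at 2.00 Å at the transition state. The forecast of 2.10 Å for C2-C5 is 0.10 Å longer than the calculated value and counts as a hit.

Lengths are one measure, and bond orders are another. Bond orders are Wiberg bond orders in the IAO basis and charges are IAO charges, at B3LYP-D3(BJ)/def2-SVP. In the chain that stays behind, the saddle point has O3-C10 with a bond order of 1.69 at the transition state, C5-C9 with a bond order of 1.38 and C9-C10 with a bond order of 1.18. The two carbonyl groups show C2-O8 with a bond order of 2.45 and C5-O4 with a bond order of 1.94.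

How far along are the two bonds that break? Of this pair, the bond order of C2-C5 at the transition state, 0.41, is larger than that of O3-C2, 0.16. O3-C2 has covered 84% of the way to its product bond order at the transition state, and C2-C5 has covered 53% of the way to its product bond order. The forecaster's guess that O3-C2 would lag behind C2-C5 does not hold: O3-C2 is further along, by both length and bond order. On average the two breaking bonds stand at 69% of their change in bond order. The blind forecast that the transition state would be central does not hold: the transition state is late.

The motion over the top is the next thing to look at. Of the stretching of the two breaking bonds in the imaginary mode, C2-C5 makes up 81%. The pair comes with a synchronicity of 0.78 at the transition state. Along the path the bonds change in one stage.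

That leaves the question every chemist asks of a step like this one: how high is the climb? The level is ωB97X-D/def2-SVP//B3LYP-D3(BJ)/def2-SVP in the gas phase and the energies are given in free energy (harmonic, 1 M), unless something else is named; a barrier is counted from the reactant at its lowest located minimum. Between the two sides of the equation stands a 0.9 kcal/mol reaction energy in free energy (harmonic, 1 M) between the separate, relaxed molecules of the two sides at ωB97X-D/def2-SVP//B3LYP-D3(BJ)/def2-SVP in the gas phase. The climb to the saddle point comes out as a barrier in free energy (harmonic, 1 M) above the reactant at its lowest located minimum at ωB97X-D/def2-SVP//B3LYP-D3(BJ)/def2-SVP in the gas phase that comes to 23.1 kcal/mol. The blind forecast of 29.0 kcal/mol for the barrier in free energy (harmonic, 1 M) above the reactant at its lowest located minimum at ωB97X-D/def2-SVP//B3LYP-D3(BJ)/def2-SVP in the gas phase lies 5.9 kcal/mol over the calculated value. For steps of this kind the more reliable ωB97M-V/def2-TZVP puts the reaction energy about 8 kcal/mol lower than ωB97X-D/def2-SVP does, which would make it about -7 kcal/mol in free energy for this step. In free energy the step is therefore downhill, not uphill. For steps of this kind ωB97M-V/def2-TZVP puts the barrier about 6 kcal/mol lower than ωB97X-D/def2-SVP does.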